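`O=Cc1ccccc1[C:4]1=[CH:10][C:8](=[O:1])[C:7](=[O:2])[O:3]1`

Start with the reactant as drawn. C4 carries a benzene ring, and that ring holds a formyl group on the ring carbon next to the one bonded to C4. C4 is also bonded to the ring oxygen O3 and, by a double bond, to C10, which bears one hydrogen. C10 is bonded to C8, which carries the carbonyl oxygen O1. C8 is bonded to C7, which carries the carbonyl oxygen O2, and C7 is bonded to O3. The reactant thus holds a five-membered ring. C7-C8 joins two carbonyl carbons, and O3-C7 is the ring bond of an ester group. The formyl group and the benzene ring keep all their bonds in the drawn step.

The step as drawn is `O=Cc1ccccc1[C:4]1=[CH:10][C:8](=[O:1])[C:7](=[O:2])[O:3]1>>O=Cc1ccccc1[C:4]([CH:10]=[C:8]=[O:1])=[O:3].[C-:7]#[O+:2]`. The step drawn here, read from left to right, is a loss of carbon monoxide from a furan-2,3-dione to an alpha-oxoketene.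

Two species stand on the right. O3-C7 and C7-C8 are the two bonds that break, and C7 carries O2 away as carbon monoxide, with C7-O2 rising to a triple bond. O3-C4 rises to a double bond, which makes C4 a ketone carbon. C8-C10 rises to a double bond, C10-C4 drops to a single bond, and O1 stays on C8, the ketene carbon.

Which of the two bonds to C7 should go first? The forecaster reasoned that a bond between two carbonyl carbons would be weak and long. It expected the ester bond O3-C7 to be shortened and strengthened by donation from the O3 lone pair into the C7 carbonyl. The forecaster thought that conjugation through C4 and C10 would also keep O3 on C7 until late. The forecaster concluded that C7-C8 would stretch and break first. It expected O3-C7 to let go only past the transition state. The double bond from O3 to C4 was thought to form at that stage.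

What shape should the path have then? The forecaster inferred a strongly asynchronous path with two stages. It pictured one saddle followed by a second stage of carbon-oxygen cleavage running downhill.

And where should the saddle sit? The forecaster argued that much bond breaking would precede the saddle. It also assumed that the fragmentation would be uphill in electronic energy. The transition state should then sit late.

How high should it stand? The forecaster judged that cyclic diones of this kind would lose carbon monoxide on mild heating. It guessed the height of the barrier from that heating.

Now to the calculation. Unless something else is named, an energy here is an electronic energy at B3LYP-D3(BJ)/def2-SVP in the gas phase, and a barrier is counted from the minimum at the reactant end of the path. By bond order is meant the Wiberg bond order in the IAO basis.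

Where on the path does the saddle stand? The transition state lies at 46% of the stretch of the path in which the bonds change. For the place of the saddle, the blind forecast that the transition state would be late holds: judged by how far the bond changes have come, the transition state is late.

How high is that saddle? The climb comes out as a barrier of 27.6 kcal/mol in electronic energy above the minimum at the reactant end of the path at B3LYP-D3(BJ)/def2-SVP in the gas phase. Beside it stands a barrier of 27.4 kcal/mol in electronic energy above the minimum at the reactant end of the path at ωB97M-V/def2-TZVP//B3LYP-D3(BJ)/def2-SVP in the gas phase. The blind forecast of 32.0 kcal/mol for the barrier in electronic energy above the minimum at the reactant end of the path at B3LYP-D3(BJ)/def2-SVP in the gas phase was 4.4 kcal/mol too high.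

Look next at the two bonds to C7 just past the saddle. At 50% of the stretch of the path in which the bonds change the electronic energy at B3LYP-D3(BJ)/def2-SVP in the gas phase is 27.4 kcal/mol above the minimum at the reactant end of the path, with O3-C7 at 2.11 Å (bond order 0.22), C7-C8 at 2.11 Å (0.32).

Which of the two gives way first? O3-C7 is half changed at 25% of the stretch of the path in which the bonds change, and C7-C8 is half changed at 42% of that stretch. At the transition state, C7-C8 is less advanced than O3-C7. As for the sequence, the blind forecast that C7-C8 would change before O3-C7 along the path does not hold: along the path C7-C8 lags behind O3-C7.

And the shape of the path as a whole? The forecast that the path would run in two stages does not hold: along the path the bonds change in one stage.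

What remains of these bonds toward the far side of the stretch? The atoms to watch are still O3, C7 and C8. At 98% of the stretch of the path in which the bonds change the electronic energy at B3LYP-D3(BJ)/def2-SVP in the gas phase is 21.9 kcal/mol above the minimum at the reactant end of the path, with O3-C7 at 2.50 Å (bond order 0.07), C7-C8 at 2.73 Å (0.04). Here, the point at 98% of that stretch is not the path's end: its energy stands 4.7 kcal/mol above the minimum at the product end of the path. The calculation gives a reaction energy of 17.2 kcal/mol in electronic energy between the minima at the two ends of the path at B3LYP-D3(BJ)/def2-SVP in the gas phase.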